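I start with the drawing: `C[Si](C)(C)c1cccc[c:4]1[O:8][C:3](C)=[S:6]>>C[Si](C)(C)c1cccc[c:4]1[S:6][C:3](C)=[O:8]`. C4 is a ring carbon, and it carries O8. The ring carbon next to C4 carries a trimethylsilyl group, and that group stays in place on both sides of the drawing. O8 leads on to C3. C3 carries a methyl group, and it is drawn with a double bond to S6.

The step drawn here, read from left to right, is a 1,3 shift of an aryl group from oxygen to sulfur in O-aryl thiono compounds.

Now I list the changes. C4-S6 forms. C4-O8 breaks. O8-C3 gains double-bond character. C3-S6 drops to a single bond. That settles the bookkeeping, and I move on to the open questions. How long are the two bonds at C4 at the saddle point?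

The optimised structure has C4-S6 at 2.34 Å and C4-O8 at 1.91 Å at the transition state. For comparison, I take the two ends of the path: a C4-O8 distance of 1.40 Å at the reactant end of the path and a C4-S6 distance of 1.79 Å at the product end of the path.

By bond order is meant the Wiberg bond order in the IAO basis, by charge the IAO charge, at B3LYP-D3(BJ)/def2-SVP. How far has each bond at C4 come? I find C4-S6 with a bond order of 0.50 at the transition state and C4-O8 with a bond order of 0.40. As progress, C4-S6 stands at 50% of its change in bond order. Likewise, C4-O8 stands at 57% of its change in bond order. What about the two bonds at C3? Here I have O8-C3 with a bond order of 1.50 and C3-S6 with a bond order of 1.37.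

Where does this structure lie between the two ends? The saddle point is central. I also want the shape of the path. Along the path the bonds change in one stage.

What motion carries the structure across the saddle point? I note a single imaginary frequency of 539i cm-1. C4-S6 makes up 27% of the stretching of the two forming and breaking bonds in the imaginary mode. C4-O8 makes up 73% of the stretching of the two forming and breaking bonds in the imaginary mode.

How does charge shift between the oxygen and the sulfur? For the oxygen I read -0.28 e on O8 at the reactant end of the path and -0.36 e on O8 at the transition state. For the sulfur I read -0.15 e on S6 at the reactant end of the path and -0.08 e on S6 at the transition state.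

The geometry is done, so I turn to energy. What follows is free energy (harmonic, 1 M) at PBE0-D3(BJ)/def2-SVP on geometries from B3LYP-D3(BJ)/def2-SVP in the gas phase, with each barrier counted from the reactant at its lowest located minimum, wherever nothing else is named. How high is the climb? The calculation gives a 41.9 kcal/mol barrier at PBE0-D3(BJ)/def2-SVP//B3LYP-D3(BJ)/def2-SVP in the gas phase, in free energy (harmonic, 1 M), above the reactant at its lowest located minimum.

Does a continuum medium move that figure? Going from the gas phase to the SMD (solvation model based on density) continuum model of acetonitrile at B3LYP-D3(BJ)/def2-SVP, in electronic energy, moves the barrier, counted from the reactant at its lowest located minimum, by 0.2 kcal/mol: the two values count as about the same.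

One question remains: where does the step end? It ends with a -10.2 kcal/mol reaction energy at PBE0-D3(BJ)/def2-SVP//B3LYP-D3(BJ)/def2-SVP in the gas phase, in free energy (harmonic, 1 M), between the reactant and the product, each at its lowest located minimum.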